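Let us put the step on the board: `COc1cc[n:2]cc1.C[CH:5](C)[Cl:9]>>COc1cc[n+:2]([CH:5](C)C)cc1.[Cl-:9]`. One partner is a six-membered ring with one nitrogen in it and a methoxy group on the ring carbon opposite that nitrogen. The methoxy group is joined to the ring through its oxygen, and neither that oxygen nor its methyl carbon appears among the bonds that change. The ring nitrogen is N2, and its two neighbours are ring carbons, each bearing a hydrogen. In the other partner, C5 is the central carbon of a three-carbon unit: it carries two methyl groups, one hydrogen and Cl9. On the right of the arrow, N2 carries C5 and a formal positive charge, while Cl9 stands alone with a formal negative charge. The two methyl groups and the hydrogen are still on C5 there. Two bonds change: N2-C5 forms, C5-Cl9 breaks. The step drawn here, read from left to right, is a Menshutkin-type alkylation of an azine at nitrogen by an alkyl halide.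

Now we fix what our numbers will mean. Unless something else is named, an energy here is an electronic energy at B3LYP-D3(BJ)/ma-def2-SVP (with p functions on hydrogen) in a conductor-like polarizable continuum model of acetonitrile, and a barrier is counted from the complex of the two partners; the geometries were optimised in that medium too. By bond order is meant the Wiberg bond order in the IAO basis.

We set off from the reactant end and keep our eyes on N2, C5 and Cl9. 24% into the stretch of the path in which the bonds change, the electronic energy at B3LYP-D3(BJ)/ma-def2-SVP (with p functions on hydrogen) in a conductor-like polarizable continuum model of acetonitrile stands at 13.4 kcal/mol above the complex of the two partners; N2-C5 is 2.53 Å long (bond order 0.10), C5-Cl9 is 2.28 Å long (0.58).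

Where does the transition state lie? The transition state lies at 39% of the stretch of the path in which the bonds change. How high does it stand? The calculation gives a 15.2 kcal/mol barrier in electronic energy above the complex of the two partners at B3LYP-D3(BJ)/ma-def2-SVP (with p functions on hydrogen) in a conductor-like polarizable continuum model of acetonitrile. Beside it stands a 22.6 kcal/mol barrier in electronic energy above the complex of the two partners at ωB97M-V/def2-TZVP//B3LYP-D3(BJ)/ma-def2-SVP (with p functions on hydrogen) in a conductor-like polarizable continuum model of acetonitrile. Which of the two bonds has come further at that saddle point? At the transition state, C5-Cl9 is further along than N2-C5. How far have N2-C5 and C5-Cl9 come by then? The two forming and breaking bonds have made 40% of their change in bond order at the transition state, on average: by that measure (under 40% early, over 60% late) it is central; where it lies on the way, in per cent of the stretch, is another measure.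

Now we walk on and look again at N2-C5 and C5-Cl9. 75% into the stretch of the path in which the bonds change, the electronic energy at B3LYP-D3(BJ)/ma-def2-SVP (with p functions on hydrogen) in a conductor-like polarizable continuum model of acetonitrile stands at 4.8 kcal/mol above the complex of the two partners; N2-C5 is 1.97 Å long (bond order 0.61), C5-Cl9 is 2.87 Å long (0.06). At 75% of that stretch the path is not yet at its end: the energy there lies 31.0 kcal/mol above the minimum at the product end of the path. The step comes out with a -26.2 kcal/mol reaction energy in electronic energy between the minima at the two ends of the path at B3LYP-D3(BJ)/ma-def2-SVP (with p functions on hydrogen) in a conductor-like polarizable continuum model of acetonitrile.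

Do the two bonds change together or one after the other? Along the path C5-Cl9 changes before N2-C5. At which point of the stretch does each bond reach half of its change? C5-Cl9 reaches half of its change at 34% of the stretch of the path in which the bonds change, and N2-C5 reaches half of its change at 62% of that stretch. With the geometries unchanged, a better level, ωB97M-V/def2-TZVP, gives this step a reaction energy of -18.5 kcal/mol.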